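In `[CH:5]#[N+:2][S-:4].C/[N:6]=[CH:7]/CC(F)(F)F>>C[N:6]1[S:4][N:2]=[CH:5][C@H:7]1CC(F)(F)F` the bonds to be made are C5-C7 and S4-N6; C5-N2 is triple on the left and double on the right, C7-N6 drops to a single bond, and neither of these two is lost. The step drawn here, read from left to right, is a 1,3-dipolar cycloaddition of a nitrile sulfide to an imine. This way round is one of two ways in which these two partners could add; calculation alone does not settle which way such partners take in an experiment.

The nitrile sulfide `[CH:5]#[N+:2][S-:4]` is an open chain of three non-hydrogen atoms. Its carbon end, C5, carries one hydrogen, and its other end, S4, carries no substituent. The drawing places a positive formal charge on N2 and a negative formal charge on S4. The imine `C/[N:6]=[CH:7]/CC(F)(F)F` has a methyl group on N6, while C7 carries one hydrogen and a methylene group that leads on to a trifluoromethyl group. The new bond C5-C7 joins the carbon end of the nitrile sulfide to the imine carbon, and the new bond S4-N6 joins its sulfur end to the imine nitrogen. The product `C[N:6]1[S:4][N:2]=[CH:5][C@H:7]1CC(F)(F)F` is a five-membered ring in which sulfur stands between two nitrogens, and it is drawn with no formal charge. C7 is a stereocentre in this ring, drawn with one configuration.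

For both reaction energies the reactant side's energy is taken off the product side's: a difference between the separate, relaxed molecules of the two sides; the geometries, the harmonic frequencies and the energies all come from one level, B3LYP-D3(BJ)/def2-SVP in the gas phase; in this class two molecules become one; each species counts as an ideal gas at 1 atm, 298.15 K. For this step the calculation gives a reaction energy of -30.5 kcal/mol in electronic energy and of -13.7 kcal/mol in free energy: its correction is +16.8 kcal/mol. The entropy term alone comes to +13.7 kcal/mol: the product is one molecule where two moved and turned freely, and that motion is now vibration; the rest of the correction, +3.1 kcal/mol, is zero-point energy and thermal enthalpy. For the 22,021 computed steps of whatever class in which two molecules become one, the largest with 28 non-hydrogen atoms, the corrections centre on a median of +18.1 kcal/mol, with four in five between +16.1 kcal/mol and +19.7 kcal/mol; for a step whose class is not counted, that gives: electronic reaction energy plus 18.1 kcal/mol, margin 2.0 kcal/mol. The margin is too narrow for some kinds of joining, though, whose correction is only about 15 kcal/mol. +17.5 kcal/mol is the median correction of 69 counted steps of this one class; four in five of them lie from +15.9 kcal/mol to +18.8 kcal/mol; this step lies inside that range. On a further step of the class the estimate of the reaction energy in free energy is its electronic reaction energy plus 17.5 kcal/mol, give or take 1.6 kcal/mol, that range's farthest reach from its median; the two margins come from how far the corrections scatter; the error of the level itself is in neither. For this step the coarser estimate is -12.4 kcal/mol, the computed value -13.7 kcal/mol: 1.3 kcal/mol away, inside the coarser rule's margin of 2.0 kcal/mol. The class's rule yields -30.5 kcal/mol plus 17.5 kcal/mol, that is -13.0 kcal/mol, and leaves 0.7 kcal/mol to the computed -13.7 kcal/mol: inside the class's margin of 1.6 kcal/mol; here the class's rule comes nearer. B3LYP-D3(BJ)/def2-SVP puts this step's electronic reaction energy too high: on the same geometries ωB97M-V/def2-TZVP gives -38.5 kcal/mol.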